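What sits at the reacting atoms, as drawn: `C[C:7]#[N+:9][O-:8].CC[C:6]#[C:2]C(=O)OC>>CC[c:6]1[c:7](C)[n:9][o:8][c:2]1C(=O)OC`. The step drawn here, read from left to right, is a 1,3-dipolar cycloaddition of a nitrile oxide to an alkyne.

The left-hand partner is a chain of three heavy atoms, C7, N9 and O8, with a methyl group on C7. C7-N9 is a triple bond. N9 carries the formal plus charge and O8 the formal minus charge, and O8 has N9 as its one neighbour. The ends of this unit are thus a carbon and an oxygen.

The other partner has its triple bond between C6 and C2, and neither carbon bears hydrogen. C6 bears an ethyl group, attached through its methylene carbon. C2 bears a methyl ester, attached through the carbonyl carbon. The two alkyne carbons carry different groups, so the pairing of the ends matters for what is drawn: C7 is joined to C6, and O8 is joined to C2.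

Two bonds form, C7-C6 and O8-C2, and the drawing shows none breaking. At the saddle point, the reacting atoms C7, N9, O8, C2 and C6 form a ring of five atoms. Written with localised bonds, C7-N9 drops to a double bond, and C6-C2 drops to a double bond as well.

The product is a neutral five-membered ring that holds nitrogen and oxygen as neighbours, with the methyl group on C7, the ethyl group on C6 and the ester on C2.

Both barriers are electronic energies in the gas phase, counted from the separated molecules, on geometries from B3LYP-D3(BJ)/def2-SVP. Between B3LYP-D3(BJ)/def2-SVP and ωB97M-V/def2-TZVP this step's barrier moves by +4.4 kcal/mol: from 11.4 kcal/mol to 15.8 kcal/mol. That move has a median of +4.4 kcal/mol in its class (107 steps computed alike) and runs from +3.4 kcal/mol to +6.1 kcal/mol in eight of ten: this step lies inside that span. The barrier at B3LYP-D3(BJ)/def2-SVP with the class's median added came within 1.7 kcal/mol of the barrier at ωB97M-V/def2-TZVP in eight of ten or more of these steps: allow for as much on a next step of the class. For this step the sum is 15.8 kcal/mol and the barrier at ωB97M-V/def2-TZVP 15.8 kcal/mol: 0.0 kcal/mol apart, within the allowance.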